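`[nH]1ccc2c3[C@@H:7](c4ncccc4CCc3cc(Cl)c12)[CH:9]1[CH2:2][CH2:6][N:1]([C:8](Cc2cc[n+](cc2)[O-])=[O:4])[CH2:3][CH2:5]1`

On the board we start with the groups that flank the moving part: an acyl arm on N1, where C8 carries O4 and a methylene leading to a pyridine oxide, and on C9 the carbon C7, which belongs to a fused ring system in which a pyridine and a chlorinated indole are joined through C7 and a chain of methylenes. We draw the whole molecule: `[nH]1ccc2c3[C@@H:7](c4ncccc4CCc3cc(Cl)c12)[CH:9]1[CH2:2][CH2:6][N:1]([C:8](Cc2cc[n+](cc2)[O-])=[O:4])[CH2:3][CH2:5]1`. The coordinates and energies rest on OrbMol v2, which is a neural network potential. We trace the moving part around the ring as C3-C5-C9-C2-C6-N1, with C5 and C2 flanking C9, and C3 and C6 flanking N1. The step is a piperidine ring passing out of its chair. The chair is the one in which C7 on C9 is equatorial. The two minima are a chair and a twist-boat.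

The forecaster read N1 as an amide nitrogen, held almost flat and conjugated with the carbonyl, and reasoned that this flat centre already eased part of the torsional cost of a saturated ring, placing the barrier a little below that of a simple cyclohexane and the twist-boat a little lower as well. It pictured a passage through a half-chair-like geometry with the atoms around C5, C9 and C2 eclipsing, while the amide plane stayed intact and most of the distortion fell on the carbon side. The large fused group, it thought, stayed pseudo-equatorial on C9 throughout, with rotation about the C9-C7 bond adjusting to avoid the ring hydrogens on C5 and C2 at a small cost near the barrier. The acyl arm was judged to follow along, its polar oxygen able to fold toward the indole hydrogen in both forms, a contact that largely cancelled. The twist-boat, it added, could gain some dispersion from a more folded shape, offsetting part of its strain. On these grounds it committed to a figure for the barrier and a figure for the end above the chair.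

Now we write the calculated values beside those reasons. The measure is gas-phase electronic energy, from the first minimum. The path crosses a saddle point 9.3 kcal/mol above the start. The barrier rests on a single starting conformer. The guess of 10.0 kcal/mol for the barrier lay 0.7 kcal/mol too high. The end lies 6.7 kcal/mol above the start. The guess for the end minus the start, 4.5 kcal/mol, came out 2.2 kcal/mol too low. We also note 2.6 kcal/mol for the reverse step. The potential was built to copy ωB97M-V in def2-TZVPD. What does N1, holding C3, C6 and C8, do along the path? The sum of the three bond angles at N1 is about 355° in the chair, 360° at the top and about 360° in the twist-boat. We then sight along the C8-N1 bond, with O4 and the methylene on one end and C3 and C6 on the other. The departure from flat about C8-N1 measures about 0° at the top. This is the first leg of a ring inversion; the way on to the other chair was not computed.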